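`N#Cc1cccc(-c2cc[c:7](-[c:1]3[n:2][o:8][c:4](=O)[o:9]3)cn2)c1`

As drawn, a pyridine ring bears a five-membered dioxazolone ring at C7, through the bond C7-C1, and a cyanophenyl group at the carbon para to C7: `N#Cc1cccc(-c2cc[c:7](-[c:1]3[n:2][o:8][c:4](=O)[o:9]3)cn2)c1>>N#Cc1cccc(-c2cc[c:7]([N:2]=[C:1]=[O:9])cn2)c1.O=[C:4]=[O:8]`. The step drawn here, read from left to right, is a loss of carbon dioxide from a dioxazolone to an isocyanate (the Lossen type). The reactant is a row of three rings. The outer benzene ring carries a cyano group meta to its link to the pyridine ring, and that link stands on the pyridine carbon next to the ring nitrogen. C7 has two neighbouring ring carbons, each bearing hydrogen, and one of these is bonded to the ring nitrogen. The five-membered ring holds the atoms C1, N2, O8, C4 and O9 in that order. C1 bears the pyridine ring, has a double bond to N2 and a single bond to O9. N2 carries no group beyond its two ring neighbours and is joined to O8 by a single bond. C4 stands between O8 and O9 and carries a carbonyl oxygen outside the ring, which stays double-bonded to it throughout. In this step C7-C1 breaks and the new bond C7-N2 forms, which moves the pyridine ring from C1 to N2. N2-O8 breaks and C4-O9 breaks, which opens the five-membered ring at two places. C1-O9 rises to a double bond, and O8-C4 rises to a double bond. C7 now bears the isocyanate group of `N#Cc1cccc(-c2cc[c:7]([N:2]=[C:1]=[O:9])cn2)c1`, with the chain N2, C1, O9, and C4 leaves with O8 and its carbonyl oxygen as `O=C=O`. Both barriers are electronic energies in the gas phase, counted from the reactant at its lowest located minimum, on geometries from B3LYP-D3(BJ)/def2-SVP. -4.7 kcal/mol: by so much this step's barrier moves from M06-2X/def2-TZVP, 49.2 kcal/mol, to ωB97M-V/def2-TZVP, 44.5 kcal/mol. In its class, 132 steps computed alike, the same change comes to -4.2 kcal/mol in the median and to between -4.8 kcal/mol and -3.6 kcal/mol in eight of ten: this step lies inside that span. The barrier at M06-2X/def2-TZVP with the class's median added came within 0.6 kcal/mol of the barrier at ωB97M-V/def2-TZVP in eight of ten or more of these steps: allow for as much on a next step of the class. Tried on this step: 45.0 kcal/mol expected, 44.5 kcal/mol found at ωB97M-V/def2-TZVP: off by 0.5 kcal/mol, inside the allowance.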